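The propanoyl member: `CCC(=O)[C@H:8]1[CH2:5][C:6](C(F)(F)F)=[N:3]1>>CCC(=O)/[CH:8]=[N:3]/[C:6](C(F)(F)F)=[CH2:5]`. The oxazol-2-yl member: `FC(F)(F)[C:6]1=[N:3][C@H:8](c2ncco2)[CH2:5]1>>FC(F)(F)[C:6](/[N:3]=[CH:8]/c1ncco1)=[CH2:5]`. Read from left to right, both reactions drawn here are of one class: each is a four-electron ring opening of a 1-azetine.

The single change between the two structures lies on C8: the propanoyl member carries a propanoyl group there, bonded through its carbonyl carbon, and the oxazol-2-yl member carries an oxazol-2-yl ring, bonded through the ring carbon that stands between the ring's oxygen and nitrogen atoms. Each reactant contains a four-membered ring of three carbon atoms and one nitrogen atom. Around that ring run N3, C6, C5 and C8: N3 is doubly bonded to C6, C6 bears a trifluoromethyl group, C5 is a methylene carbon, and C8 bears one hydrogen and closes the ring to N3. In both reactions C5-C8 breaks and no new bond forms between separate atoms; C5-C6 rises to a double bond, N3-C8 rises to a double bond, and C6-N3 drops to a single bond. C8, the atom bearing the varied group, is one end of the breaking bond. Each product is an open-chain azadiene with C5 as its methylene end, the trifluoromethyl group on C6, and the varied group and one hydrogen on C8.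

Both kinds of energy rest on the geometries computed at B3LYP-D3(BJ)/def2-SVP, and the harmonic frequencies are computed there too; every barrier below is computed at B3LYP-D3(BJ)/def2-SVP in the gas phase; the two barriers have one kind of zero: the reactant at its lowest located minimum; at 1.0 kcal/mol or less a gap counts as too close to call; for the free energies every molecule counts as an ideal gas at 1 atm and 298.15 K. For the propanoyl member the barrier in electronic energy is 31.7 kcal/mol, for the oxazol-2-yl member it is 28.5 kcal/mol; the oxazol-2-yl member's is the lower by 3.2 kcal/mol. In free energy, the propanoyl member has a barrier of 29.8 kcal/mol and the oxazol-2-yl member one of 26.7 kcal/mol; the gap is 3.1 kcal/mol, and the lower barrier is the oxazol-2-yl member's. From electronic energy to free energy the propanoyl member's barrier moves by -1.9 kcal/mol and the oxazol-2-yl member's by -1.8 kcal/mol; the gap between the two, counted as the oxazol-2-yl member's barrier less the propanoyl member's, changes from -3.2 kcal/mol to -3.1 kcal/mol, by 0.1 kcal/mol. For the 399 pairs counted in this class, which 336 reactions make up, a gap moves by 0.3 kcal/mol in the median where a barrier moves by 1.6 kcal/mol (sizes alone), and by 0.7 kcal/mol or less in eight pairs of ten; among the 266 pairs with a called gap in electronic energy the order is the same in free energy for 251, the other way round for none and too close to call for 15; this pair is among those counted. If a further pair of this class is in question, the gap in free energy is estimated as the gap in electronic energy, plus or minus 0.7 kcal/mol in eight cases of ten; a single barrier is another matter: its median move, 1.6 kcal/mol, is at least twice the gap's, 0.3 kcal/mol; none of these numbers says how accurate the harmonic treatment is. This pair's gap moves by 0.1 kcal/mol, within the 0.7 kcal/mol that eight of ten keep; the order of the two holds, with the oxazol-2-yl member the lower in electronic energy as in free energy.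

How often such an estimate holds was counted on some computed cases of the class; for further cases it may hold less often.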